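This case opens at the reactant end of the path, with two partners: the ring compound `CC(C)(C)c1c[nH:9][c:8](=[O:6])cn1` and one water molecule, `[OH2:2]`. The ring has six atoms, four carbons and two nitrogens, and a tert-butyl group stands on one of its carbons. Within that ring, N9 carries H9, and the neighbouring C8 carries O6 as a carbonyl oxygen. The water oxygen O2 carries H2 and a second hydrogen. The reaction as drawn is `CC(C)(C)c1c[nH:9][c:8](=[O:6])cn1.[OH2:2]>>CC(C)(C)c1c[n:9][c:8]([OH:6])cn1.[OH2:2]`.

The step drawn here, read from left to right, is a tautomerisation by a 1,3-proton shift over one relay molecule.

The drawing fixes what has to happen. H9-N9 breaks and H9-O2 forms, so H9 passes from the ring nitrogen to the water oxygen. O2-H2 breaks and O6-H2 forms, so H2 passes from the water oxygen to O6. C8-O6 drops to a single bond. On the right-hand side stands `CC(C)(C)c1c[n:9][c:8]([OH:6])cn1`, in which N9 is a bare ring nitrogen and C8 carries a hydroxyl group. The water molecule there holds H9 in the place of H2.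

To follow these changes, the bonds need numbers attached to them. The setting, unless another is named: electronic energy, B3LYP-D3(BJ)/ma-def2-SVP (with p functions on hydrogen), a conductor-like polarizable continuum model of water; a barrier is measured from the complex of the two partners; the geometries were optimised in that medium too. Bond orders are Wiberg bond orders in the IAO basis.

The bonds to watch are H9-O2 and O6-H2, which form, and H9-N9 and O2-H2, which break. In the calculation, the point at 3% of the stretch of the path in which the bonds change has an electronic energy at B3LYP-D3(BJ)/ma-def2-SVP (with p functions on hydrogen) in a conductor-like polarizable continuum model of water of 1.4 kcal/mol above the complex of the two partners, with 1.75 Å for H9-O2 (bond order 0.10), 1.69 Å for O6-H2 (0.13), 1.04 Å for H9-N9 (0.77), 0.99 Å for O2-H2 (0.74).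

The path has a single stage. Where does the transition state lie? The transition state is reached at 52% of the stretch of the path in which the bonds change. Judged by how far the bond changes have come at the transition state, 50% on average (under 40% early, over 60% late), the transition state is central; the per cent of the stretch says where it lies on the way, which is another measure.

How do the four bonds around H9 and H2 stand at that saddle point? The point at 52% of the stretch of the path in which the bonds change has an electronic energy at B3LYP-D3(BJ)/ma-def2-SVP (with p functions on hydrogen) in a conductor-like polarizable continuum model of water of 15.3 kcal/mol above the complex of the two partners, with 1.18 Å for H9-O2 (bond order 0.46), 1.28 Å for O6-H2 (0.39), 1.34 Å for H9-N9 (0.42), 1.17 Å for O2-H2 (0.48).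

How high is the climb? The calculation gives it as a barrier of 15.3 kcal/mol at B3LYP-D3(BJ)/ma-def2-SVP (with p functions on hydrogen) in a conductor-like polarizable continuum model of water, in electronic energy, above the complex of the two partners. A second calculation on the same geometries gives a barrier of 16.0 kcal/mol at ωB97M-V/def2-TZVP//B3LYP-D3(BJ)/ma-def2-SVP (with p functions on hydrogen) in a conductor-like polarizable continuum model of water, in electronic energy, above the complex of the two partners.

Do the bonds at H2 change together or one after the other? Along the path O6-H2 and O2-H2 change together. On the stretch, O6-H2 has made half of its change by 54% of the stretch of the path in which the bonds change, and O2-H2 has made half of its change by 54% of that stretch.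

And how do the bonds at H9 compare? H9-O2 has made half of its change by 50% of that stretch, and H9-N9 has made half of its change by 50% of that stretch.

Then the same four bonds come up once more, at H9 and H2. There, the point at 98% of the stretch of the path in which the bonds change has an electronic energy at B3LYP-D3(BJ)/ma-def2-SVP (with p functions on hydrogen) in a conductor-like polarizable continuum model of water of 4.3 kcal/mol above the complex of the two partners, with 1.00 Å for H9-O2 (bond order 0.72), 1.00 Å for O6-H2 (0.70), 1.73 Å for H9-N9 (0.15), 1.66 Å for O2-H2 (0.15). For the step as drawn, the computed result is a reaction energy of 3.4 kcal/mol at B3LYP-D3(BJ)/ma-def2-SVP (with p functions on hydrogen) in a conductor-like polarizable continuum model of water, in electronic energy, between the minima at the two ends of the path.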